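`O=C[C@]1(Br)C[C@H:1]2[CH:5]=[CH:8][C@@H:6]1[C:3](=O)[O:4]2>>O=[C:3]=[O:4].O=C[C@]1(Br)C[CH:1]=[CH:5][CH:8]=[CH:6]1`

`O=C[C@]1(c2ccccc2)C[C@H:1]2[CH:5]=[CH:8][C@@H:6]1[C:3](=O)[O:4]2>>O=[C:3]=[O:4].O=C[C@]1(c2ccccc2)C[CH:1]=[CH:5][CH:8]=[CH:6]1`

As drawn, from left to right, either reaction is a retro-Diels-Alder loss of carbon dioxide from the bicyclic adduct of a 2-pyrone and an alkene.

One group separates the two reactants: the bromo member carries a bromine atom where the phenyl member carries a phenyl ring. That group stands on an unlabelled quaternary carbon, which also bears a formyl group. Everything else in the two drawings is the same. Each reactant is a bicyclic lactone with bridgehead carbons C1 and C6, joined by three bridges of two atoms each. One bridge is the alkene unit of C5 and C8. A second is the lactone unit of C3 and O4, with C3 bearing the carbonyl oxygen and O4 bonded to C1. The third is a methylene carbon on the side of C1 and the quaternary carbon on the side of C6. Two bonds break in the same step, C6-C3 and C1-O4, and the drawing holds no bond that forms. In the products, C5-C1 and C6-C8 rise to double bonds, C8-C5 drops to a single bond, and O4-C3 rises to a double bond. The changed group sits next to a reacting atom: its carbon is bonded to C6, where C6-C3 breaks, and the methylene carbon stands between that carbon and C1. The products are carbon dioxide, made up of C3, O4 and the carbonyl oxygen, and a six-membered ring diene. Its ring holds C1, C5, C8 and C6 as the four diene carbons, the methylene carbon, and the quaternary carbon, which keeps the formyl group and the bromine atom or phenyl ring.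

Both members' barriers are counted from the reactant at its lowest located minimum; all barriers here are electronic energies from one level, B3LYP-D3(BJ)/def2-SVP; which barrier is the lower is said only for gaps over 1.0 kcal/mol; the energies in both media rest on the geometries optimised in the gas phase.

The bromo member's barrier stands at 30.0 kcal/mol and the phenyl member's at 31.4 kcal/mol in the gas phase; the bromo member's is the lower by 1.4 kcal/mol.

The bromo member comes to a barrier of 28.9 kcal/mol in a conductor-like polarizable continuum model of toluene, the phenyl member to one of 30.4 kcal/mol; between the two lies a gap of 1.5 kcal/mol, the bromo member being the lower.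

The change from the gas phase to the conductor-like model of toluene moves the bromo member's barrier by -1.1 kcal/mol and the phenyl member's by -1.0 kcal/mol; the phenyl member's barrier less the bromo member's makes a gap of +1.4 kcal/mol before the change and of +1.5 kcal/mol after, a move of 0.1 kcal/mol.

Taking the counted pairs of the class together, 115 pairs of 117 reactions, 1.0 kcal/mol is the median size of a barrier's move and 0.2 kcal/mol that of a gap's; eight of ten gaps move by 0.3 kcal/mol or less; 26 of the pairs have a gap that is called in the gas phase: in the conductor-like model of toluene the order is kept in 25 of these, turned round in none and too close to call in 1; this pair is among those counted.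

For a further pair of this class, what the gap is in the gas phase serves as the estimate in the conductor-like model of toluene, and eight of ten stay within 0.3 kcal/mol of that; a single barrier is another matter: its median move, 1.0 kcal/mol, is at least twice the gap's, 0.2 kcal/mol; how true the continuum model is lies outside these numbers.

This pair's gap moves by 0.1 kcal/mol, within the allowance of 0.3 kcal/mol; the order of the two holds, with the bromo member the lower in the gas phase as in the conductor-like model of toluene.

How often such an estimate holds was counted on some computed cases of the class; for further cases it may hold less often.

On the same geometries the more reliable ωB97M-V/def2-TZVP gives gas-phase barriers of 37.1 kcal/mol for the bromo member and 38.1 kcal/mol for the phenyl member.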